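`[CH2:8]=[NH+:9][CH2-:2].CC[C:4]#[CH:7]`

The ring in which the bonds change holds five atoms, C8, N9, C2, C4 and C7, and it is built in this reaction: `[CH2:8]=[NH+:9][CH2-:2].CC[C:4]#[CH:7]>>CC[C:4]1=[CH:7][CH2:8][NH:9][CH2:2]1`. One molecule is a chain of three heavy atoms with nitrogen N9 in the middle. N9 carries a hydrogen and a positive charge; it is double-bonded to the methylene carbon C8 and single-bonded to the methylene carbon C2, which carries a negative charge. The other molecule is an alkyne of four carbons, with a triple bond between C4 and C7. C7 at the end of the chain bears one hydrogen, and C4 bears an ethyl group. Two bonds form: C8-C7 joins one end of the three-atom chain to C7, and C2-C4 joins the other end to the carbon with the ethyl group. C8-N9 drops to a single bond, and C7-C4 drops to a double bond. The product is an uncharged ring with one nitrogen: N9 is now an amine nitrogen, and C2 and C8 are ring methylene carbons. For this reaction's class there is a card (a summary in numbers, counted over reactions of one class), made from 39 reactions that we computed ourselves; as drawn, each is a 1,3-dipolar cycloaddition of an azomethine ylide to an alkyne; all of them pair an azomethine ylide with a terminal alkyne; the card takes, of each reaction, the path that bonds the substituted carbon of the alkyne to an unsubstituted carbon end of the dipole; each holds 7 to 11 non-hydrogen atoms in all. All energies here are electronic, at ωB97M-V/def2-TZVP//B3LYP-D3(BJ)/def2-SVP in the gas phase, and a barrier is measured from the separated molecules. Eight of ten barriers of the card lie between -2.4 kcal/mol and 1.9 kcal/mol; the median is -0.1 kcal/mol; a minus sign means a saddle point that lies below the separated molecules. Estimating each member by the median of all the others gives a mean absolute error of 1.7 kcal/mol, and 69% of the members come out within two kcal/mol. Left out in its turn, this reaction is given -0.2 kcal/mol. This reaction's barrier from the calculation itself is 2.3 kcal/mol. Against the card's middle eight tenths this barrier lies over the span's upper end. By 2.5 kcal/mol the estimate is too low: a miss larger than the card's mean error, 1.7 kcal/mol. For the two forming bonds the card keeps two counts: one of the shorter and one of the longer in each reaction; at the saddle point, for the shorter forming bond (C2-C4 here) eight of ten of the card's reactions have 2.39 Å to 2.53 Å, the card estimates 2.51 Å, and the calculation gives 2.50 Å; for the longer forming bond (C8-C7 here) eight of ten of the card's reactions have 2.51 Å to 2.66 Å, the card estimates 2.55 Å, and the calculation gives 2.51 Å.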